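`C[n:2]1[n:3][c:6](-c2ccc([N+](=O)[O-])cc2)[o:5][c:9]1=O`

In the reactant a methyl group sits on N2 and a phenyl ring carrying a para nitro group sits on C6, and the reaction as drawn is `C[n:2]1[n:3][c:6](-c2ccc([N+](=O)[O-])cc2)[o:5][c:9]1=O>>C[N-:2][N+:3]#[C:6]c1ccc([N+](=O)[O-])cc1.O=[C:9]=[O:5]`. As drawn, from left to right, this step is a loss of carbon dioxide from a 1,3,4-oxadiazol-2(3H)-one to a nitrile imine. The reactant is a neutral molecule built on a five-membered ring that runs N2, N3, C6, O5, C9 and back to N2. Of these ring atoms, N2 and N3 are the two adjacent nitrogens, O5 is the ring oxygen, and C6 and C9 are the two ring carbons. C9 is the carbonyl carbon: it bears an exocyclic oxygen and is bonded to both N2 and O5. C6 is bonded to N3 by the double bond of the ring and to O5 by a single bond, and it bears the nitrophenyl ring. N3 carries no substituent outside the ring. N2 bears the methyl group and is bonded to N3 and C9. The ring opens at two places, on either side of the C9-O5 unit: C6-O5 breaks and N2-C9 breaks. Two bonds break and none forms, so one molecule gives two. C9 departs with O5 and the exocyclic oxygen as carbon dioxide, in which C9-O5 rises to a double bond. The other product is an open chain in which N2 bears a formal negative charge and the methyl group, N3 bears a formal positive charge, and C6-N3 is drawn as a triple bond, with the nitrophenyl ring on C6. Barriers from the reactant at its lowest located minimum, in electronic energy, in the gas phase, on geometries optimised at B3LYP-D3(BJ)/def2-SVP. This step's barrier is 55.8 kcal/mol at B3LYP-D3(BJ)/def2-SVP and 53.1 kcal/mol at B3LYP-D3(BJ)/def2-TZVP: it moves by -2.7 kcal/mol. Of its class 54 steps are computed alike: for them that move has a median of -2.6 kcal/mol, and eight of ten lie between -3.3 kcal/mol and -2.5 kcal/mol: this step lies inside that span. In eight of ten or more of these steps the class's median, added to the barrier at B3LYP-D3(BJ)/def2-SVP, gave the barrier at B3LYP-D3(BJ)/def2-TZVP to within 0.7 kcal/mol: on a next step of the class computed alike allow for that much. This step's own sum, 53.2 kcal/mol, misses its barrier at B3LYP-D3(BJ)/def2-TZVP by 0.1 kcal/mol: within the allowance; without the median added the miss is 2.7 kcal/mol; this step is itself among the 54 steps counted. B3LYP-D3(BJ)/def2-TZVP puts this step's barrier too low: on the same geometries ωB97M-V/def2-TZVP gives 62.7 kcal/mol.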